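`[H]/[N:4]=[CH:6]\N.C=N[CH:8]([NH2:3])[CH2:1]C`

The ring of reacting atoms at the saddle point has six members, C6, C1, C8, N3, H3 and N4, and it belongs to this reaction: `[H]/[N:4]=[CH:6]\N.C=N[CH:8]([NH2:3])[CH2:1]C>>[H]/[N:3]=[CH:8]/N=C.C[CH2:1][CH:6](N)[NH2:4]`. This step is classed by the bonds that change in it: a carbon-carbon bond forms, a hydrogen-nitrogen bond forms, a carbon-carbon bond breaks, a hydrogen-nitrogen bond breaks, a carbon-nitrogen single bond becomes a double bond and a carbon-nitrogen double bond becomes a single bond; the other members are steps that start from two molecules, taken from a public data set and computed anew, that share this pattern. The class takes in which changing bonds share an atom and leaves out all else in a structure; in size the members go up to 10 non-hydrogen atoms.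

Partners now, as drawn. `[H]/[N:4]=[CH:6]\N` is formamidine: C6 carries one hydrogen and an amino group, and its double bond runs to N4, which bears one hydrogen. `C=N[CH:8]([NH2:3])[CH2:1]C` is an open chain built around the saturated carbon C8. C8 carries one hydrogen, the amino nitrogen N3 with two hydrogens, H3 among them, an imine nitrogen double-bonded to a methylene carbon, and C1, the methylene end of an ethyl group. Neither partner has a formal charge on any atom. Note the bonds by label: C1-C8 breaks and C6-C1 forms; N3-H3 breaks and N4-H3 forms. C8-N3 rises to a double bond, and C6-N4 drops to a single bond. In `C[CH2:1][CH:6](N)[NH2:4]`, C6 now bears the ethyl group, two amino groups and one hydrogen. In `[H]/[N:3]=[CH:8]/N=C`, C8 bears one hydrogen and the imine nitrogen along with its double bond to N3, and N3 bears one hydrogen.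

The two barriers are taken from the separated molecules; one level serves throughout, B3LYP-D3(BJ)/def2-SVP, for geometries and harmonic frequencies too; free energies are for ideal gases at 1 atm each, 298.15 K; in this class two molecules meet at the saddle point. Three terms lead from the electronic barrier to the free energy of activation: zero-point energy, thermal enthalpy, and minus the temperature times the entropy, each as a change. This step's barrier: 62.2 kcal/mol in electronic energy, 72.1 kcal/mol in free energy; the correction is +9.9 kcal/mol. +12.1 kcal/mol is the entropy term by itself: where two molecules moved and turned freely, one unit does so at the saddle point, and the rest has become vibration. The class is counted over 91 steps: their median correction is +10.5 kcal/mol, and four in five of them fall between +8.4 kcal/mol and +11.7 kcal/mol; the step told here lies inside that range. An estimate for a further step of the class: its electronic barrier and 10.5 kcal/mol on top, give or take 2.1 kcal/mol; at least four counted steps in five bear that out. For this step the sum is 72.7 kcal/mol, the computed barrier 72.1 kcal/mol: a gap of 0.6 kcal/mol, inside the margin. On the same geometries the more reliable ωB97M-V/def2-TZVP gives this step an electronic barrier of 76.4 kcal/mol.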